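Each carbon of the triple bond in `C[C:6]#[C:3]C`, C3 and C6, carries one methyl group. In the partner `C[N:9](O)[C:5](N)=O`, N9 bears a methyl group and a hydroxy group and is joined to the carbonyl carbon C5, which also bears an amino group. The product is drawn as `C/[C:6](=[C:3](\C)[C:5](N)=O)[N:9](C)O`. Reading across the two sides, C5-C3 forms, N9-C6 forms and N9-C5 breaks, while C3-C6 is a triple bond on the left and a double bond on the right. The carbon pair of the triple bond has thus entered between N9 and C5. The saddle point of this step and the minima on both sides were optimised at B3LYP-D3(BJ)/def2-SVP in gas phase. At the saddle point the reacting atoms C3, C6, N9 and C5 form a ring of four atoms. How high does this saddle point lie? What do other levels give as single points on the same geometries, and how far does each number differ from the first? Barriers are counted from the separated molecules; unless something else is named they are given in electronic energy, in the gas phase, at B3LYP-D3(BJ)/def2-SVP. On the optimised structures, the calculation gives a barrier in electronic energy above the separated molecules at B3LYP-D3(BJ)/def2-SVP in the gas phase that comes to 45.4 kcal/mol. A first single point on these geometries yields a barrier in electronic energy above the separated molecules at M06-2X/def2-TZVP//B3LYP-D3(BJ)/def2-SVP in the gas phase that comes to 52.1 kcal/mol. The second single point returns a barrier in electronic energy above the separated molecules at ωB97M-V/def2-TZVP//B3LYP-D3(BJ)/def2-SVP in the gas phase that comes to 49.5 kcal/mol. How large is the shift in each case, and in which direction? For the first single point, set against B3LYP-D3(BJ)/def2-SVP, M06-2X/def2-TZVP//B3LYP-D3(BJ)/def2-SVP raises the barrier, counted from the separated molecules, by 6.8 kcal/mol, both in electronic energy in the gas phase. For the second, set against B3LYP-D3(BJ)/def2-SVP, ωB97M-V/def2-TZVP//B3LYP-D3(BJ)/def2-SVP raises the barrier, counted from the separated molecules, by 4.1 kcal/mol, both in electronic energy in the gas phase.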